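Exam question: for the step `Brc1ccc([C:8]#[N+:9][CH-:1]/[CH:7]=[CH:4]\[CH3:3])cc1>>Brc1ccc(/[CH:8]=[N:9]/[CH:1]=[CH:7]\[CH:4]=[CH2:3])cc1`, follow the path from the reactant end to the product end and state the barrier and the reaction energy.

Answer: on the left, C8 carries the para-bromophenyl ring and is triply bonded to N9. N9 bears the formal positive charge and is joined to C1, which bears the formal negative charge and one hydrogen. C1 is bonded to the vinyl carbon C7, C7 is double-bonded to C4, and C4 holds the methyl carbon C3, which carries H3 among its three hydrogens. As drawn, the methyl group and C1 stand cis across the double bond between C7 and C4. On the right, C8 holds the ring, the former H3 and a double bond to N9. N9 is joined to C1, and the chain runs on from C1 through C7 and C4 to a methylene end at C3. The drawn formal charges on N9 and C1 are gone on the right.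

The H3-C8 bond forms and the H3-C3 bond breaks. C3-C4 rises to a double bond, C7-C1 rises to a double bond, and C4-C7 drops to a single bond. As drawn, from left to right, this step is a [1,6] shift of hydrogen from a methyl group, cis to the dipole on the far carbon of the vinyl group, to the nitrile carbon of a C-vinyl nitrile ylide, giving a 2-azatriene.

Energies are given in electronic energy at B3LYP-D3(BJ)/def2-SVP in the gas phase and a barrier is counted from the minimum at the reactant end of the path, unless something else is named. The charges are IAO charges and the bond orders are of Wiberg's kind, in the IAO basis. The path has a single stage.

The atoms to watch along the path are H3, C3 and C8, the hydrogen and the two carbons between which it moves. Once 6% of the stretch of the path in which the bonds change lies behind, the electronic energy at B3LYP-D3(BJ)/def2-SVP in the gas phase has come to 4.3 kcal/mol above the minimum at the reactant end of the path; H3-C8 measures 2.09 Å (bond order 0.05), H3-C3 measures 1.11 Å (0.90).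

Where does the transition state lie? The transition state is reached at 61% of the stretch of the path in which the bonds change.

How high does it stand? The calculation gives a barrier of 10.4 kcal/mol in electronic energy above the minimum at the reactant end of the path at B3LYP-D3(BJ)/def2-SVP in the gas phase. Beside it stands a barrier of 13.3 kcal/mol in electronic energy above the minimum at the reactant end of the path at ωB97M-V/def2-TZVP//B3LYP-D3(BJ)/def2-SVP in the gas phase.

What do H3-C8 and H3-C3 look like at this saddle point? Once 61% of the stretch of the path in which the bonds change lies behind, the electronic energy at B3LYP-D3(BJ)/def2-SVP in the gas phase has come to 10.4 kcal/mol above the minimum at the reactant end of the path; H3-C8 measures 1.45 Å (bond order 0.38), H3-C3 measures 1.29 Å (0.55).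

How far have the bond changes come there? Judged by how far the bond changes have come at the transition state, 42% on average (under 40% early, over 60% late), the transition state is central; the per cent of the stretch says where it lies on the way, which is another measure.

Next come H3, C8 and C3 once again. Once 74% of the stretch of the path in which the bonds change lies behind, the electronic energy at B3LYP-D3(BJ)/def2-SVP in the gas phase has come to 4.2 kcal/mol above the minimum at the reactant end of the path; H3-C8 measures 1.18 Å (bond order 0.71), H3-C3 measures 1.58 Å (0.21).

The point at 74% of that stretch is not the path's end: its energy stands 22.8 kcal/mol above the minimum at the product end of the path. The step has a reaction energy of -18.6 kcal/mol in electronic energy between the minima at the two ends of the path at B3LYP-D3(BJ)/def2-SVP in the gas phase.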